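Look at the reactant `CN(C)[C@:7](C)([CH2:6][CH:2]=[CH2:5])[CH:4]=[CH2:9]` and start with what sits on the reacting atoms. C7 carries four groups: a dimethylamino group, a methyl group, the vinyl arm made of C4 and C9, and the allyl arm that runs through C6 and C2 out to C5. The product is `CN(C)/[C:7](C)=[CH:4]\[CH2:9][CH2:5][CH:2]=[CH2:6]`. What must happen? C6-C7 breaks and C5-C9 forms. Alongside, C2-C6 rises to a double bond, and so does C7-C4. C5-C2 drops to a single bond, and C4-C9 does the same. In the product the dimethylamino group and the methyl group stand on a carbon that is doubly bonded to C4. The reacting atoms form a ring of six atoms at the transition state, and its shape is a boat.

What would you say from the structures alone? A forecaster who had seen no numbers reasoned that the amino group on C7 should feed electron density into the developing allyl fragment. It reasoned that this would steady an arrangement in which C6-C7 has stretched while C5-C9 is still open, so it expected the breaking to come before the forming. The forecaster argued that the boat should cost energy through the eclipsed placing of the two allyl fragments. It thought that the amino group would pull the barrier below that of a diene without substituents, and its guessed barrier came from weighing the two. The forecaster expected a central transition state and a single stage through one saddle point.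

Now walk the path with me. Two conventions come before any value. For the energies, what follows is electronic energy at B3LYP-D3(BJ)/def2-SVP in the gas phase wherever nothing else is named, with each barrier counted from the minimum at the reactant end of the path. For the bonds, charges are IAO charges and bond orders are Wiberg bond orders in the IAO basis.

Where do the two sigma bonds stand at the start of the stretch? 2% into the stretch of the path in which the bonds change, the electronic energy at B3LYP-D3(BJ)/def2-SVP in the gas phase stands at 19.2 kcal/mol above the minimum at the reactant end of the path; C5-C9 is 2.83 Å long (bond order 0.02), C6-C7 is 1.71 Å long (0.86).

Keep your eye on the same two distances and go up to the top. How high is it? At the saddle point you arrive at a barrier in electronic energy above the minimum at the reactant end of the path at B3LYP-D3(BJ)/def2-SVP in the gas phase that comes to 34.5 kcal/mol. A second level on the same geometry yields a barrier in electronic energy above the minimum at the reactant end of the path at ωB97M-V/def2-TZVP//B3LYP-D3(BJ)/def2-SVP in the gas phase that comes to 45.5 kcal/mol. Against the height at the level of the geometry, the blind forecast of 31.0 kcal/mol for the barrier in electronic energy above the minimum at the reactant end of the path at B3LYP-D3(BJ)/def2-SVP in the gas phase was 3.5 kcal/mol too low.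

Where along the stretch does that top lie? The transition state comes at 48% of the stretch of the path in which the bonds change. On its position, the blind forecast that the transition state would be central holds: judged by how far the bond changes have come, the transition state is central.

Which of the two sigma bonds has come further there? At the transition state, C6-C7 is further along than C5-C9. You can pin this down bond by bond: C6-C7 reaches half of its change at 37% of the stretch of the path in which the bonds change, and C5-C9 reaches half of its change at 64% of that stretch. The blind forecast that C6-C7 would change before C5-C9 along the path holds: along the path C6-C7 changes before C5-C9.

Then go on to the product end and look once again at C5-C9 and C6-C7. 96% into the stretch of the path in which the bonds change, the electronic energy at B3LYP-D3(BJ)/def2-SVP in the gas phase stands at 11.1 kcal/mol above the minimum at the reactant end of the path; C5-C9 is 1.75 Å long (bond order 0.88), C6-C7 is 2.72 Å long (0.02).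

One question is left: how many stages does the whole path have? The blind forecast that the path would run in one stage holds: the path has a single stage.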